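`CS(=O)(=O)[N:7]=[N+:3]=[N-:2].C/[CH:6]=[CH:4]\OC(F)(F)F`

Read off the drawings: the alkene `C/[CH:6]=[CH:4]\OC(F)(F)F` has a trifluoromethoxy group on C4 and a methyl group on C6. The azide carries its group on N7: methylsulfonyl in `CS(=O)(=O)N=[N+]=[N-]`, ethyl in `CCN=[N+]=[N-]`. Nothing else differs between the two reactions. Full step for the methylsulfonyl member: `CS(=O)(=O)[N:7]=[N+:3]=[N-:2].C/[CH:6]=[CH:4]\OC(F)(F)F>>CS(=O)(=O)[N:7]1[N:3]=[N:2][C@@H:6](C)[C@H:4]1OC(F)(F)F`. Full step for the ethyl member: `CC[N:7]=[N+:3]=[N-:2].C/[CH:6]=[CH:4]\OC(F)(F)F>>CC[N:7]1[N:3]=[N:2][C@H:6](C)[C@@H:4]1OC(F)(F)F`. Two bonds form, N7-C4 and N2-C6, and a five-membered ring closes, with N3 in the ring between N7 and N2. So the changed group stands directly on an atom that takes on a new bond.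

The forecaster reasoned that the oxygen on C4 would make the alkene electron-rich, which is probably mistaken, since trifluoromethoxy is only a weak π donor and withdraws by induction. It reasoned that the filled orbital of the alkene would then work on the empty orbital of the azide. The sulfonyl group on N7 should pull that empty orbital down and should make N7 more electrophilic toward C4, though the forecaster probably had that polarity backwards: an azide's electrophilic end is the terminal N2, which here bonds to C6. The ethyl group should leave the empty orbital high and the interaction weak. The forecaster concluded that the methylsulfonyl member would have the lower barrier, and it guessed a size for that gap.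

Energies are given in electronic energy at ωB97M-V/def2-TZVP//B3LYP-D3(BJ)/def2-SVP in the gas phase and a barrier is counted from the separated molecules, unless something else is named. The blind forecast that the methylsulfonyl member would have the lower barrier does not hold: the barrier in electronic energy above the separated molecules at ωB97M-V/def2-TZVP//B3LYP-D3(BJ)/def2-SVP in the gas phase for the methylsulfonyl member, 23.2 kcal/mol, is higher than that for the ethyl member, 20.5 kcal/mol. On the size of the gap, the blind forecast of 4.0 kcal/mol for the gap by which the methylsulfonyl member would lie below the other, both barriers taken in electronic energy above the separated molecules at ωB97M-V/def2-TZVP//B3LYP-D3(BJ)/def2-SVP in the gas phase, came out 6.7 kcal/mol too large. Between the two members, the barrier in electronic energy above the separated molecules at ωB97M-V/def2-TZVP//B3LYP-D3(BJ)/def2-SVP in the gas phase of the ethyl member lies 2.7 kcal/mol below that of the methylsulfonyl member. Beside that, the barrier in electronic energy above the separated molecules at B3LYP-D3(BJ)/def2-SVP in the gas phase for the ethyl member, 13.6 kcal/mol, is lower than that for the methylsulfonyl member, 15.0 kcal/mol.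

Next, the two transition states. By bond order is meant the Wiberg bond order in the IAO basis, by charge the IAO charge, at B3LYP-D3(BJ)/def2-SVP. The transition state is early in both members. Start at the atom that carries the change. For N7, the charge on N7 at the transition state of the ethyl member, -0.21 e, is more positive than that at the transition state of the methylsulfonyl member, -0.49 e. At the other end of that forming bond, the charge on C4 at the transition state of the methylsulfonyl member, 0.09 e, is more positive than that at the transition state of the ethyl member, 0.05 e. Taking the methylsulfonyl member on its own, at the transition state of the methylsulfonyl member, N2-C6 is further along than N7-C4. How evenly do the two forming bonds change? The synchronicity at the transition state of the methylsulfonyl member, 0.79, is smaller than that at the transition state of the ethyl member, 0.90. The two members are about the same in the mean share of their change in bond order that the two forming bonds have made and the charge on C6, all at the transition state. For the whole step, the reaction energy in electronic energy between the separate, relaxed molecules of the two sides at ωB97M-V/def2-TZVP//B3LYP-D3(BJ)/def2-SVP in the gas phase for the ethyl member, -36.4 kcal/mol, is lower than that for the methylsulfonyl member, -32.2 kcal/mol.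

That leaves N2, the terminal azide nitrogen, which bonds to C6. The charge on N2 at the transition state of the methylsulfonyl member, -0.13 e, is more positive than that at the transition state of the ethyl member, -0.18 e. Does the barrier go with the charge on N2 at the transition state?

In this pair the lower barrier in electronic energy above the separated molecules at ωB97M-V/def2-TZVP//B3LYP-D3(BJ)/def2-SVP in the gas phase goes with the more negative charge on N2 at the transition state.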